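`CCC[C:9]#[N+:6][S-:4].CCC[C:8]#[N:2]`

Two bonds have to be made in this step, C9-N2 and S4-C8, and none is drawn as broken. C9-N6 and N2-C8 both stay on the page: each is drawn triple on the left and stands in the ring on the right. The reaction as drawn is `CCC[C:9]#[N+:6][S-:4].CCC[C:8]#[N:2]>>CCC[c:9]1[n:6][s:4][c:8](CCC)[n:2]1`. As drawn, from left to right, this step is a 1,3-dipolar cycloaddition of a nitrile sulfide to a cyano group.

In the left-hand partner a propyl group is bonded to C9, N6 carries a formal positive charge and S4 a formal negative one. The other partner has its propyl group on C8, and N2 is the end atom of the cyano group. The new bonds join the ends of these two short chains: C9 meets N2 and S4 meets C8. Following the labels round the product gives the sequence C9, N6, S4, C8, N2 and back to C9. Five atoms make up that ring, and the two propyl groups stay on it. So the drawing fixes which atoms meet; it leaves open how high the way there lies, where on it the transition state stands, and how far the new bonds have come at that place.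

Unless something else is named, an energy here is an electronic energy at B3LYP-D3(BJ)/def2-SVP in the gas phase and a barrier is counted from the complex of the two partners. Bond orders are Wiberg bond orders in the IAO basis. Two pairs of atoms carry the story, C9 with N2 and S4 with C8. How far apart do they stand low on the climb?
3% into the stretch of the path in which the bonds change, the electronic energy at B3LYP-D3(BJ)/def2-SVP in the gas phase stands at 7.7 kcal/mol above the complex of the two partners; C9-N2 is 2.45 Å long (bond order 0.06), S4-C8 is 2.88 Å long (0.08).

The next thing to settle is the top of the climb. Where does the transition state lie? The transition state lies at 31% of the stretch of the path in which the bonds change.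

How high does this saddle point stand? The calculation finds a barrier of 12.9 kcal/mol in electronic energy above the complex of the two partners at B3LYP-D3(BJ)/def2-SVP in the gas phase. Beside it stands a barrier of 15.3 kcal/mol in electronic energy above the complex of the two partners at ωB97M-V/def2-TZVP//B3LYP-D3(BJ)/def2-SVP in the gas phase.

The bond orders of C9-N2 and S4-C8 at this saddle point carry the next question. How far have the two forming bonds come there, counted in bond order? At the transition state the two forming bonds stand, on average, at 23% of their change in bond order; under 40% counts as early and over 60% as late, so it is early; the per cent of the stretch measures something else, the place on the way. Along the path the bonds change in one stage.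

Past the saddle point the atoms to look at are the same four, C9, N2, S4 and C8. What lengths and bond orders do C9-N2 and S4-C8 show toward the close of the stretch? 98% into the stretch of the path in which the bonds change, the electronic energy at B3LYP-D3(BJ)/def2-SVP in the gas phase stands at 33.5 kcal/mol below the complex of the two partners; C9-N2 is 1.40 Å long (bond order 1.18), S4-C8 is 1.85 Å long (1.09). From the point at 98% of that stretch the energy has 7.2 kcal/mol yet to fall to the minimum at the product end of the path. The calculation gives a reaction energy of -40.7 kcal/mol in electronic energy between the minima at the two ends of the path at B3LYP-D3(BJ)/def2-SVP in the gas phase.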